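Step as drawn: `C[C:1](C)=[N+:9]=[N-:6].C1CC[C:7](=[S:2])CC1>>C[C:1]1(C)[N:9]=[N:6][C:7]2(CCCCC2)[S:2]1`. C1 carries two methyl groups and is double-bonded to N9, and N6 stands at the end of that chain, bound only to N9. C7 is a member of a six-membered carbon ring, double-bonded to S2, and its other two bonds go to methylene groups of that ring. Partner A is `C[C:1](C)=[N+:9]=[N-:6]`, which bears C1, N6 and N9, and partner B is `[S:2]=[C:7]1CCCCC1`, which bears S2 and C7. The step drawn here, read from left to right, is a 1,3-dipolar cycloaddition of a diazo compound to a thiocarbonyl group.

Bookkeeping from the drawing. C1-S2 and N6-C7 are the two bonds that form. C1-N9 drops to a single bond, and so does S2-C7. The new ring in the product is five-membered, holding C1, N9, N6, C7 and S2, and C7 becomes the spiro centre it shares with the six-membered ring.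

Open questions. Does one new bond run ahead of the other? Where between the two ends does the saddle point lie? Which partner gives electrons? What does it cost to bend each partner into shape? How high is the climb, and where does the step end?

Geometry goes at the top of the list. The saddle point shows lengths of 2.56 Å for C1-S2 and 2.24 Å for N6-C7 at the transition state. For scale, the product has a C1-S2 distance of 1.86 Å at the product end of the path and an N6-C7 distance of 1.48 Å.

A note on terms: by bond order is meant the Wiberg bond order in the IAO basis, by charge the IAO charge, at B3LYP-D3(BJ)/def2-SVP. How far has each new bond come? The bond order of C1-S2 at the transition state, 0.26, and that of N6-C7, 0.29, are about the same. The old bonds stand at a bond order of 1.34 for C1-N9 at the transition state, a bond order of 1.54 for S2-C7 and a bond order of 2.25 for N9-N6. In the calculation, the two forming bonds have made 26% of their change in bond order on average, and N6-C7 and C1-S2 are about equally far along at the transition state. Along the path C1-S2 and N6-C7 change together, and the path runs in one stage. On the position along the path, the transition state is early.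

Now the electrons. Of the two frontier pairings, the gap from the HOMO of partner B to the LUMO of partner A at B3LYP-D3(BJ)/def2-SVP, 4.7 eV, is larger than the gap from the HOMO of partner A to the LUMO of partner B at B3LYP-D3(BJ)/def2-SVP, 3.6 eV. Take the two atoms of the new C1-S2 contact: the separate ends of the path carry a charge of -0.04 e on C1 at the reactant end of the path and a charge of -0.12 e on S2. That pair then carries a charge of 0.06 e on C1 at the transition state and a charge of -0.18 e on S2.

Convention for all energies from here on: unless something else is named, an energy here is an electronic energy at ωB97M-V/def2-TZVP on geometries from B3LYP-D3(BJ)/def2-SVP in the gas phase, and a barrier is counted from the complex of the two partners. On the cost of bending, the electronic distortion energy of partner A at B3LYP-D3(BJ)/def2-SVP in the gas phase, 10.9 kcal/mol, is larger than that of partner B, 4.5 kcal/mol. Against that cost stands an electronic interaction energy of -19.1 kcal/mol between the two distorted partners at the transition state at B3LYP-D3(BJ)/def2-SVP in the gas phase.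

So how high is the climb? The calculation gives a barrier of 5.1 kcal/mol in electronic energy above the complex of the two partners at ωB97M-V/def2-TZVP//B3LYP-D3(BJ)/def2-SVP in the gas phase. And the end of the step? Next comes a reaction energy of -36.0 kcal/mol in electronic energy between the minima at the two ends of the path at ωB97M-V/def2-TZVP//B3LYP-D3(BJ)/def2-SVP in the gas phase.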